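`N#C[C:2]1=[C:1](C#N)[C@H:3]2[CH2:11][CH2:9][C@@H:8]1[CH:6]=[C:7]2c1cccc(Cl)c1`

A: C1 and C2 each carry a cyano group, C7 carries a chlorophenyl group, and C6 next to it carries a hydrogen. C3 and C8 are bridgeheads, each with one hydrogen. The step as drawn is `N#C[C:2]1=[C:1](C#N)[C@H:3]2[CH2:11][CH2:9][C@@H:8]1[CH:6]=[C:7]2c1cccc(Cl)c1>>N#C[c:2]1[c:1](C#N)[cH:3][c:7](-c2cccc(Cl)c2)[cH:6][cH:8]1.[CH2:11]=[CH2:9]`.

B: Take the skeleton apart. What links C3 and C8?

A: Three bridges. One runs through C1 and C2, joined by a double bond. One runs through C7 and C6, also joined by a double bond. The third is the saturated pair C11 and C9, two methylene carbons.

B: So both cyano groups stand on one alkene bridge and the aryl group stands on the other. Which bonds must go?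

A: Two bonds break: C3-C11 and C8-C9. The two methylene carbons leave as ethylene, and C9-C11 rises to a double bond.

B: What remains?

A: The six-membered ring of C1, C2, C8, C6, C7 and C3. It is already present in the reactant and stands in the product as the ring that carries both cyano groups. C3 and C8 keep their hydrogens.

B: Where do the substituents end up?

A: The cyano groups stay on the neighbouring ring carbons C1 and C2. C3 lies between C1 and C7, so the chlorophenyl group stands para to the cyano group on C2.

B: Does any atom go missing along the way?

A: None does: the two products, the ring compound and ethylene, hold every atom of the reactant.

B: How high is the pass to that pair of products?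

A: Energies are electronic, at B3LYP-D3(BJ)/def2-SVP; the barrier is counted from the minimum at the reactant end of the path; each number in a solvent rests on single points at the gas-phase geometries and is set against the gas phase; 0.5 kcal/mol or less counts as about the same.

B: And the step itself?

A: The calculation gives it a barrier of 30.9 kcal/mol in the gas phase.

B: The conductor-like model lowers the barrier by 1.0 kcal/mol in acetonitrile and lowers it by 0.5 kcal/mol in toluene: the second counts as about the same as in the gas phase.

A: SMD lowers the barrier by 0.3 kcal/mol in acetonitrile and raises it by 0.4 kcal/mol in toluene: both count as about the same as in the gas phase.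

B: The two continuum models part most for toluene: SMD gives a barrier 0.9 kcal/mol higher than the conductor-like model.

A: By charge is meant the IAO charge.

B: As drawn, the labelled atoms are the ring carbons C1, C2, C3, C6, C7 and C8 and the methylene carbons C9 and C11; C3-C11 and C8-C9 break, C9-C11 rises to a double bond, and C3-C1, C3-C7, C2-C8, C8-C6, C1-C2 and C6-C7 become the ring bonds of the product.

A: Signs aside, the labelled atoms bear about as much charge at the transition state as at the reactant end of the path. Of every 100 steps computed alike whose labelled atoms bear about as much charge, signs aside, at the transition state, acetonitrile in the conductor-like model lowers the barrier in 46, leaves it about the same in 36 and raises it in 18: this step is one of the 46 with the lower barrier; in SMD acetonitrile leaves this step's barrier about the same.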